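In `O=[C:1]1[CH:2]=[C:9](c2ccccc2)[C@H:8]1C1CC1>>O=[C:1]=[CH:2]/[C:9](c1ccccc1)=[CH:8]\C1CC1`, the reacting atoms carry two substituents of note: a phenyl group sits on C9 and a cyclopropyl group on C8. The four-membered ring as drawn holds C1, C2, C9 and C8, in that order around the ring. C1 is the carbonyl carbon, with its oxygen outside the ring, C2 bears one hydrogen, and C9 is joined to C2 by the ring double bond. C8 is the saturated ring carbon and a stereocentre as drawn; it bears one hydrogen beside the cyclopropyl group. In the open form the same groups stay on the same carbons, and the atoms run as a chain from the oxygen through C1, C2 and C9 to C8.

As drawn, from left to right, this step is an electrocyclic ring opening of a cyclobutenone to a vinylketene.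

Comparing the two sides, C1-C8 breaks, C1-C2 rises to a double bond, C9-C8 rises to a double bond and C2-C9 drops to a single bond. The four-membered ring is gone on the right-hand side, while the phenyl ring and the three-membered ring of the cyclopropyl group stand unchanged on both sides as drawn.

The forecaster pictured a single concerted opening of the ring, and it expected one transition state with no intermediate and no hidden second stage. The forecaster assumed an intrinsic barrier for the unsubstituted ring as its starting point. The phenyl group on C9 should conjugate with the opening system, but that should change the barrier very little. The cyclopropyl group on C8 would have to rotate inward to reach the product as drawn. The forecaster argued that such a group would prefer to rotate outward, and it expected a penalty for the inward turn. The forecaster reasoned that this penalty should lift the barrier above the intrinsic value. For so balanced an opening the transition state should sit roughly midway along the breaking of C1-C8.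

To follow the path, two conventions are needed. Barriers are counted from the minimum at the reactant end of the path; unless something else is named they are given in electronic energy, in the gas phase, at B3LYP-D3(BJ)/def2-SVP. For the changes in the bonds, the bond orders are of Wiberg's kind, in the IAO basis and the charges are IAO charges.

As to the form of the path as a whole, the blind forecast that the path would run in one stage holds: the path has a single stage. This discussion stays with C1-C8, the bond that breaks, and leaves the other three bonds of the list aside.

On the climb, 23% into the stretch of the path in which the bonds change, the electronic energy at B3LYP-D3(BJ)/def2-SVP in the gas phase stands at 19.4 kcal/mol above the minimum at the reactant end of the path; C1-C8 is 1.83 Å long (bond order 0.72).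

Where does the transition state lie? The transition state lies at 53% of the stretch of the path in which the bonds change. At that point, 53% into the stretch of the path in which the bonds change, the electronic energy at B3LYP-D3(BJ)/def2-SVP in the gas phase stands at 28.1 kcal/mol above the minimum at the reactant end of the path; C1-C8 is 2.11 Å long (bond order 0.41). The breaking bond, taken on its own, gives a second measure of position. C1-C8 reaches half of its change at 47% of the stretch of the path in which the bonds change. The blind forecast that the transition state would be central holds: judged by how far the bond changes have come, the transition state is central.

How high is this saddle point? The ascent to it presents a barrier in electronic energy above the minimum at the reactant end of the path at B3LYP-D3(BJ)/def2-SVP in the gas phase that comes to 28.1 kcal/mol. Beside it stands a barrier in electronic energy above the minimum at the reactant end of the path at ωB97M-V/def2-TZVP//B3LYP-D3(BJ)/def2-SVP in the gas phase that comes to 31.1 kcal/mol. For the height of the saddle point, the blind forecast of 34.0 kcal/mol for the barrier in electronic energy above the minimum at the reactant end of the path at B3LYP-D3(BJ)/def2-SVP in the gas phase was 5.9 kcal/mol too high.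

Next in view is C1-C8 on the descending side of the saddle point. 94% into the stretch of the path in which the bonds change, the electronic energy at B3LYP-D3(BJ)/def2-SVP in the gas phase stands at 18.3 kcal/mol above the minimum at the reactant end of the path; C1-C8 is 2.49 Å long (bond order 0.11). The point at 94% of that stretch is not the path's end: its energy stands 18.1 kcal/mol above the minimum at the product end of the path. The calculation gives a reaction energy in electronic energy between the minima at the two ends of the path at B3LYP-D3(BJ)/def2-SVP in the gas phase that comes to 0.2 kcal/mol.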